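`[BH3-:8][NH3+:1].C/[CH:5]=[N:9]/C>>[BH2:8][NH2:1].C[CH2:5][NH:9]C`

`[BH3-:8][NH3+:1].C/[N:9]=[CH:5]/c1ccoc1>>[BH2:8][NH2:1].C[NH:9][CH2:5]c1ccoc1`

The pair shown is made of two reactions of a single class: each time, from left to right as drawn, a transfer of two hydrogens from an amine borane to an imine.

Same in both reactions: the left-hand side holds the amine borane, with B8 bonded to N1, a formal minus on B8 and a formal plus on N1, next to an imine whose C5 is double-bonded to N9 and whose N9 carries a methyl group. The right-hand side holds two uncharged molecules: one made of B8 and N1 with two hydrogens on each, and an amine built around C5 and N9.

Two bonds form, H1-N9 and H8-C5, and two break, H1-N1 and B8-H8. C5-N9 drops to a single bond. On the right, then, N9 carries the former H1 and C5 carries the former H8.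

One group differs between the two reactions, and it is the group on C5: a methyl group in the methyl member, a 3-furyl group in the 3-furyl member. On the left-hand side this group stands directly on C5, an atom whose bonds change, and on the right-hand side it stands on that same atom, now beside H8. The 3-furyl group is a ring of five atoms, one of them oxygen. It is attached through a ring carbon that has no bond to that oxygen.

Either member's reaction energy is a difference between the separate, relaxed molecules of the two sides: right-hand side less left-hand side; the four reaction energies are electronic energies, computed for the gas phase; lower means more negative or less positive, and a lower member is named only where the two differ by more than 1.0 kcal/mol; reactants and products keep the structures optimised at B3LYP-D3(BJ)/def2-SVP, at whichever level their energy is computed.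

The methyl member has a reaction energy of -26.3 kcal/mol at B3LYP/def2-SVP, the 3-furyl member one of -23.0 kcal/mol: a difference of 3.3 kcal/mol, and the methyl member lies lower.

The reaction energies at B3LYP-D3(BJ)/def2-SVP are -26.5 kcal/mol (the methyl member) and -23.3 kcal/mol (the 3-furyl member): a difference of 3.2 kcal/mol, and the methyl member lies lower.

The 3-furyl member's reaction energy less the methyl member's equals the energy of an exchange on paper, in which the 3-furyl member's reaction runs forwards and the methyl member's backwards.

From B3LYP/def2-SVP to B3LYP-D3(BJ)/def2-SVP, -0.2 kcal/mol is the shift of the methyl member's reaction energy and -0.3 kcal/mol that of the 3-furyl member's: the difference goes from +3.3 kcal/mol to +3.2 kcal/mol, a change of 0.1 kcal/mol.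

For 152 counted pairs from 126 reactions of the class, this change of level shifts a reaction energy by 0.3 kcal/mol and the difference within a pair by 0.2 kcal/mol, median sizes; in eight pairs out of ten the difference changes by at most 0.7 kcal/mol; a lower member can be named at B3LYP/def2-SVP in 98 pairs: at B3LYP-D3(BJ)/def2-SVP the same member is lower in 90, the other in none, and the call is too close in 8; this pair is one of the pairs counted for the class.

If a pair is a new one of this class, the difference at B3LYP-D3(BJ)/def2-SVP can be put equal to the one at B3LYP/def2-SVP, a rule that is off by 0.7 kcal/mol or less eight times out of ten; the lower member stays the lower in 90 of 98 pairs that can be ranked; for a single reaction energy the median shift is 0.3 kcal/mol: above a difference's 0.2 kcal/mol, yet under twice that; whether either level is right in itself, these counts do not say.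

Held against that rule, this pair's difference changes by 0.1 kcal/mol, within the rule's 0.7 kcal/mol; the ranking is the same both times: the methyl member lies lower at B3LYP/def2-SVP and at B3LYP-D3(BJ)/def2-SVP.

How often such an estimate holds was counted on some computed cases of the class; for further cases it may hold less often.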